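`C/[N+:4]([CH2-:1])=[CH:2]/[C:3](C)=[O:6].CC(=O)N[CH:5]=[CH2:10]`

Two bonds have to be made, C2-C10 and C1-C5, in the reaction `C/[N+:4]([CH2-:1])=[CH:2]/[C:3](C)=[O:6].CC(=O)N[CH:5]=[CH2:10]>>CC(=O)N[C@@H:5]1[CH2:1][N:4](C)[C@H:2]([C:3](C)=[O:6])[CH2:10]1`. The step drawn here, read from left to right, is a 1,3-dipolar cycloaddition of an azomethine ylide to an alkene. Nothing is drawn as broken outright: C10-C5 and C2-N4 each drop to a single bond. In the drawing, N4 carries a formal positive charge and C1 a formal negative one, and neither charge remains in the product.

The dipole `[CH2-:1]/[N+:4](C)=[CH:2]\[C:3](C)=[O:6]` has its three reacting atoms in the row C1, N4, C2. C1 is a methylene end, N4 bears a methyl group, and C2 carries one hydrogen and the acetyl group, whose carbonyl is made up of C3 and O6. The alkene `[CH2:10]=[CH:5]NC(C)=O` has C10 as its methylene end and C5 as the carbon that bears the acetamido group. The new bonds tie C10 to the carbon with the acetyl group and C5 to the methylene end of the dipole. In the product `CC(=O)N[C@H:5]1[CH2:10][C@@H:2]([C:3](C)=[O:6])[N:4](C)[CH2:1]1`, a five-membered ring holds four carbons and one nitrogen, and the acetamido and acetyl groups stand on ring carbons separated on one side by a single methylene carbon. The calculated transition state has the exo shape, with the acetamido group as the reference group, and it is s-cis at the carbonyl group on C2.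

The drawing leaves open where the transition state lies on the path and how high it stands. Throughout, unless the sentence names something else, read every energy as electronic energy at B3LYP-D3(BJ)/def2-SVP in the gas phase and every barrier as measured from the complex of the two partners. In what comes, the bond orders are of Wiberg's kind, in the IAO basis and the charges are IAO charges.

In the calculation, the path has a single stage. The atoms to watch along it are C2 and C10 on one side and C1 and C5 on the other. The point at 4% of the stretch of the path in which the bonds change has an electronic energy at B3LYP-D3(BJ)/def2-SVP in the gas phase of 8.4 kcal/mol above the complex of the two partners, with 2.81 Å for C2-C10 (bond order 0.05), 2.70 Å for C1-C5 (0.07).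

Where does the transition state lie? The transition state comes at 43% of the stretch of the path in which the bonds change. How far have the bond changes come at that place? Judged by how far the bond changes have come at the transition state, 35% on average (under 40% early, over 60% late), the transition state is early; the per cent of the stretch says where it lies on the way, which is another measure. How high does the transition state stand? The climb comes out as a 16.5 kcal/mol barrier above the complex of the two partners, in electronic energy at B3LYP-D3(BJ)/def2-SVP in the gas phase, beside a 17.0 kcal/mol barrier above the complex of the two partners, in electronic energy at ωB97M-V/def2-TZVP//B3LYP-D3(BJ)/def2-SVP in the gas phase. Back at the atoms C2, C10, C1 and C5, the point at 43% of the stretch of the path in which the bonds change has an electronic energy at B3LYP-D3(BJ)/def2-SVP in the gas phase of 16.5 kcal/mol above the complex of the two partners, with 2.40 Å for C2-C10 (bond order 0.28), 2.17 Å for C1-C5 (0.40).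

The point at 43% of that stretch is not the path's end: its energy stands 49.5 kcal/mol above the minimum at the product end of the path. The calculation gives a reaction energy of -33.0 kcal/mol between the minima at the two ends of the path, in electronic energy at B3LYP-D3(BJ)/def2-SVP in the gas phase. For steps of this kind the more reliable ωB97M-V/def2-TZVP puts the reaction energy about 9 kcal/mol lower than B3LYP-D3(BJ)/def2-SVP does, which would make it about -42 kcal/mol for this step.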